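Let us start with what the forecaster has in front of it. It sees the two structures, the bonds that change, the level, the medium and what is asked. Every energy, every length and every charge stays hidden from it.

On the board stand the two molecules, and partner A is `[N-:7]=[N+:1]=[N:6]c1c(F)c(F)c(F)c(F)c1F`, which bears N1, N6 and N7, and partner B is `[CH2:4]=[C:8](C)[N+](=O)[O-]`, which bears C4 and C8. N6 carries the pentafluorophenyl ring, N1 is the middle nitrogen and N7 is the free end of the chain. C8 carries a methyl group and a nitro group, and C4 is the bare methylene end. The new bonds N6-C4 and N7-C8 form, so a five-membered ring closes.

The forecaster reasoned that the azide would give electrons from its occupied pi system into the empty pi orbital of the alkene. It thought the nitro group would concentrate that empty orbital on C4. It also expected the pentafluorophenyl group to lower the donor orbital of the azide and push the barrier upward. The forecaster expected this to cancel part of the gain from the alkene, and it guessed the barrier on that balance.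

Then come the lengths. The forecaster reasoned, mistakenly, that conjugation with the nitro group would temper the partial positive character of C8, when nitro is in fact a pi acceptor that stabilises negative charge there. It expected the contact at C8 to be the less developed one. It thought C4 should be the open electrophilic end, so N6-C4 should be the shorter contact and N7-C8 noticeably longer.

Last comes the look of the transition state. The forecaster reasoned that two pi bonds would be traded for two sigma bonds in a strongly exothermic reaction. It concluded that the transition state would be central, with bond development roughly midway.

Now we open the calculation. The optimised saddle point carries a single imaginary frequency of 389i cm-1, and the path has a single stage.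

Take the contact on the methylene side, where the optimised structure has an N6-C4 distance of 2.06 Å at the transition state. The forecast of 2.10 Å for N6-C4 came out 0.04 Å too long, which counts as a hit. Now we go to the carbon with the methyl and nitro groups, where the calculation has an N7-C8 distance of 2.19 Å. The forecast of 2.35 Å for N7-C8 came out 0.16 Å too long. Side by side, N6-C4 at the transition state, 2.06 Å, is shorter than N7-C8, 2.19 Å. For scale, we write beside them an N6-C4 distance of 1.47 Å at the product end of the path and an N7-C8 distance of 1.49 Å.

Now we come to the heights. For the energies that follow, the level is ωB97M-V/def2-TZVP//B3LYP-D3(BJ)/def2-SVP in the gas phase and the energies are given in enthalpy, unless something else is named; a barrier is counted from the complex of the two partners. We also want the frontier orbitals of the two molecules on the board, and across the two partners, the gap from the HOMO of partner B to the LUMO of partner A at B3LYP-D3(BJ)/def2-SVP, 6.3 eV, is larger than the gap from the HOMO of partner A to the LUMO of partner B at B3LYP-D3(BJ)/def2-SVP, 4.4 eV.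

What does it cost to distort the two molecules into their saddle-point shapes? The electronic distortion energy of partner A at B3LYP-D3(BJ)/def2-SVP in the gas phase, 20.0 kcal/mol, is larger than that of partner B, 8.1 kcal/mol. Against that cost stands an electronic interaction energy of -17.3 kcal/mol between the two distorted partners at the transition state at B3LYP-D3(BJ)/def2-SVP in the gas phase. The 20.0 kcal/mol of electronic energy to distort partner A, the 8.1 kcal/mol of electronic energy to distort partner B and the electronic interaction energy of -17.3 kcal/mol between them add up to the barrier of 10.8 kcal/mol in electronic energy above the separated molecules at B3LYP-D3(BJ)/def2-SVP in the gas phase.

The climb we came for is a barrier of 21.6 kcal/mol in enthalpy above the complex of the two partners at ωB97M-V/def2-TZVP//B3LYP-D3(BJ)/def2-SVP in the gas phase. The blind forecast of 19.0 kcal/mol for the barrier in enthalpy above the complex of the two partners at ωB97M-V/def2-TZVP//B3LYP-D3(BJ)/def2-SVP in the gas phase came out 2.6 kcal/mol too low. The profile closes with a reaction energy of -20.9 kcal/mol in enthalpy between the minima at the two ends of the path at ωB97M-V/def2-TZVP//B3LYP-D3(BJ)/def2-SVP in the gas phase.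

One convention goes on the board for the last question: the charges are IAO charges and the bond orders are of Wiberg's kind, in the IAO basis, at B3LYP-D3(BJ)/def2-SVP. How far have the two new bonds come at the saddle point? The calculation has a bond order of 0.37 for N6-C4 at the transition state and a bond order of 0.31 for N7-C8. The bonds already present in the partners show a bond order of 1.36 for N6-N1, a bond order of 1.48 for C4-C8 and a bond order of 2.15 for N7-N1. Counted against the whole path, N6-C4 has made 39% of its change in bond order, and N7-C8 has made 32% of its change in bond order. On average the two forming bonds stand at 35% of their change in bond order. The blind forecast that the transition state would be central does not hold: this is an early transition state.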